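Bonds to track in `C1CO[B:5]([CH2:7][CH:4]=[CH2:8])O1.CCC[CH:1]=[O:6]>>CCC[C@@H:1]([CH2:8][CH:4]=[CH2:7])[O:6][B:5]1OCCO1`: C8-C1 and B5-O6 are new on the product side, and C7-B5 is gone. As drawn, from left to right, this step is an allylboration of an aldehyde.

On the left stand two molecules. `[CH2:8]=[CH:4][CH2:7][B:5]1OCCO1` is the allyl boronic ester of ethylene glycol: B5 stands in a five-membered ring with two oxygens and two methylene carbons, and its third bond goes to C7, the methylene end of the allyl group. From C7 the chain runs to C4, which carries one hydrogen, and C4 is double-bonded to the terminal methylene C8. `CCC[CH:1]=[O:6]` is butanal: C1 is the aldehyde carbon, with one hydrogen, a propyl chain and the double bond to O6.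

On the right stands one molecule, `[CH2:7]=[CH:4][CH2:8][C@H:1](CCC)[O:6][B:5]1OCCO1`. C1 now carries four different groups, hydrogen, propyl, O6 and C8, and it is drawn with one defined configuration. C8 is a methylene carbon between C1 and C4. C4-C7 rises to a double bond, C8-C4 drops to a single bond, and O6-C1 drops to a single bond. B5 passes from C7 to O6 and has three oxygens around it, O6 and the two of its ring. C7 ends up as the terminal methylene of a vinyl group.

The comparison is of electronic energies in the gas phase; only the level of the energy changes: the geometries are those of B3LYP-D3(BJ)/def2-SVP; by reaction energy is meant the difference between the separate, relaxed molecules of the two sides. At M06-2X/def2-TZVP this step's reaction energy is -44.4 kcal/mol; at ωB97M-V/def2-TZVP it is -41.7 kcal/mol, a shift of +2.7 kcal/mol. Among the 98 steps counted for this class, the shift has a median of +2.6 kcal/mol, eight of ten from +2.1 kcal/mol to +3.1 kcal/mol; this step, one of those counted, lies inside that span. For a further step in this class, add 2.6 kcal/mol to the value at M06-2X/def2-TZVP, and the result estimates its reaction energy at ωB97M-V/def2-TZVP, with a margin of 0.5 kcal/mol (how far the span above reaches from its median); such a margin covers the move from one level to the other and says nothing of the error left at the second. On this step: -44.4 kcal/mol plus 2.6 kcal/mol gives -41.8 kcal/mol; at ωB97M-V/def2-TZVP the calculation gives -41.7 kcal/mol, a gap of 0.1 kcal/mol, inside the margin.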